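Which way round does this diazo compound add to this alkyne, and how high is the barrier each way?

Start with what is drawn. The diazo compound `C[CH:2]=[N+:4]=[N-:6]` has a methyl group and a hydrogen on C2, and its terminal nitrogen N6 carries no group. The alkyne `C[C:5]#[C:9]Cc1ccccc1` has a methyl group on C5 and a benzyl group on C9. Each end of the diazo unit must bond to one end of the triple bond, and there are two ways to pair them. Path 2 is `C[CH:2]=[N+:4]=[N-:6].C[C:5]#[C:9]Cc1ccccc1>>C[C@@H:2]1[N:4]=[N:6][C:5](C)=[C:9]1Cc1ccccc1`, where C2-C9 forms and N6-C5 forms. Path 1 is `C[CH:2]=[N+:4]=[N-:6].C[C:5]#[C:9]Cc1ccccc1>>C[C@H:2]1[N:4]=[N:6][C:9](Cc2ccccc2)=[C:5]1C`, where C2-C5 forms and N6-C9 forms. Either way the product holds a five-membered ring, C2-N4 drops to a single bond, and C5-C9 drops to a double bond.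

What could one say from the structures alone? The forecaster reasoned that the two alkyl groups would polarise the triple bond only weakly. It thought that the methyl group would be a slightly better donor than the benzylic methylene, and that this would nudge C2 toward C9, the pairing of path 2. The forecaster judged that the substituted C2 would seek the methyl-bearing C5. The slim N6 should then take the benzyl-bearing C9, the pairing of path 1. The forecaster argued that the size of the benzyl group would outweigh the weak electronic nudge. The forecaster expected that path 1 would have the lower barrier by a small margin.

Now to the energies: what follows is electronic energy at ωB97M-V/def2-TZVP on geometries from B3LYP-D3(BJ)/def2-SVP in the gas phase, with each barrier counted from the separated molecules, wherever nothing else is named. The blind forecast that path 1 would have the lower barrier does not hold: the barrier in electronic energy above the separated molecules at ωB97M-V/def2-TZVP//B3LYP-D3(BJ)/def2-SVP in the gas phase on path 1, 16.2 kcal/mol, is higher than that on path 2, 14.7 kcal/mol. As for the size of the gap, the blind forecast of 1.0 kcal/mol for the gap by which path 1 would lie below the other, both barriers taken in electronic energy above the separated molecules at ωB97M-V/def2-TZVP//B3LYP-D3(BJ)/def2-SVP in the gas phase, came out 2.5 kcal/mol too large. Put as a single comparison, the barrier in electronic energy above the separated molecules at ωB97M-V/def2-TZVP//B3LYP-D3(BJ)/def2-SVP in the gas phase of path 2 lies 1.5 kcal/mol below that of path 1. On these barriers, path 2 is favoured over path 1, of the paths computed.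

What do the two saddle points look like? At each one the reacting atoms form a ring of five atoms. The optimised structures have lengths of 2.27 Å for C2-C9 and 2.33 Å for N6-C5 at the transition state of path 2, beside lengths of 2.29 Å for C2-C5 and 2.33 Å for N6-C9 at the transition state of path 1. To judge how far the bonds have come, we need a scale, and here bond orders are Wiberg bond orders in the IAO basis, at B3LYP-D3(BJ)/def2-SVP. In the calculation, the transition state is early in both paths. On that scale, the two paths are about the same in the mean share of their change in bond order that the two forming bonds have made and the synchronicity, all at the transition state.

Where do the paths differ in what they build? The two rings carry the same groups in different places. On path 2 the benzyl-bearing C9 is bonded to C2, and on path 1 the methyl-bearing C5 is bonded to C2. For the overall change, the reaction energy in electronic energy between the separate, relaxed molecules of the two sides at ωB97M-V/def2-TZVP//B3LYP-D3(BJ)/def2-SVP in the gas phase on path 1, -59.6 kcal/mol, and that on path 2, -60.3 kcal/mol, are about the same.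

Finally, the barriers can be set beside each other a second time: the barrier in electronic energy above the separated molecules at B3LYP-D3(BJ)/def2-SVP in the gas phase on path 1, 13.1 kcal/mol, is higher than that on path 2, 11.2 kcal/mol.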